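The reactant `[CH2:3]=[CH:2]C(=C)[C:7](N)([OH:4])[OH:1]` carries, on one carbon, C7, an amino group and two hydroxyl groups. One hydroxyl is O4 with its own hydrogen; the other is O1 with H1. C7 is attached to a carbon that bears a terminal methylene group and also the vinyl group made of C2 and C3. The vinyl carbon C2 is thus two bonds away from C7, and C3 is the open end of the vinyl group.

What has to happen to reach `C=C(C(N)=O)C(C)O`? The labelled equation `C=C([CH:2]=[CH2:3])[C:7](N)([OH:4])[OH:1]>>C=C([CH:2]([OH:4])[CH3:3])[C:7](N)=[O:1]` shows it. C7-O4 breaks and C2-O4 forms, which moves the hydroxyl group from the tetrahedral carbon to the vinyl carbon. O1-H1 breaks and C3-H1 forms, which turns C3 into a methyl group. C7-O1 rises to a double bond, and C2-C3 drops to a single bond. The reacting atoms O4, C7, O1, H1, C3 and C2 close a ring of six atoms at the transition state.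

What would one expect from these structures alone? The forecaster reasoned that H1 is light and sits on an oxygen that should give it up easily. It therefore expected C3-H1 to change ahead of C2-O4, with the oxygen migration expected to finish only beyond the saddle point. The forecaster pictured a path in two stages through a single transition state. It expected that transition state to be late, since it thought the vinyl double bond would be largely gone there. The forecaster judged that moving an oxygen from one carbon to another should be the costly part, and it expected this cost to set the barrier.

Before any number, two conventions: what follows is electronic energy at B3LYP-D3(BJ)/def2-SVP in the gas phase wherever nothing else is named, with each barrier counted from the minimum at the reactant end of the path, and the bond orders are of Wiberg's kind, in the IAO basis.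

Where do the four changing bonds stand at the start of the stretch? The thing to look at is the distance of H1 from C3 and of O4 from C2, beside the two bonds that are still in place: 2% into the stretch of the path in which the bonds change, the electronic energy at B3LYP-D3(BJ)/def2-SVP in the gas phase stands at 16.3 kcal/mol above the minimum at the reactant end of the path; C3-H1 is 2.06 Å long (bond order 0.04), C2-O4 is 2.39 Å long (0.03), O1-H1 is 0.97 Å long (0.82), C7-O4 is 1.53 Å long (0.82).

How high is the top? The path's own summit comes out as a barrier of 53.6 kcal/mol in electronic energy above the minimum at the reactant end of the path at B3LYP-D3(BJ)/def2-SVP in the gas phase. A single-point energy on the same geometries yields a barrier of 59.6 kcal/mol in electronic energy above the minimum at the reactant end of the path at ωB97M-V/def2-TZVP//B3LYP-D3(BJ)/def2-SVP in the gas phase. On the height, the blind forecast of 44.0 kcal/mol for the barrier in electronic energy above the minimum at the reactant end of the path at B3LYP-D3(BJ)/def2-SVP in the gas phase was 9.6 kcal/mol too low.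

Where on the path does this summit lie? By the calculation, the transition state lies at 58% of the stretch of the path in which the bonds change. The blind forecast that the transition state would be late does not hold: judged by how far the bond changes have come, the transition state is central.

What does the molecule look like beyond the top? Here the eye goes to H1, between its two partners, and to O4, between C7 and C2: 75% into the stretch of the path in which the bonds change, the electronic energy at B3LYP-D3(BJ)/def2-SVP in the gas phase stands at 28.5 kcal/mol above the minimum at the reactant end of the path; C3-H1 is 1.11 Å long (bond order 0.82), C2-O4 is 1.84 Å long (0.74), O1-H1 is 1.66 Å long (0.09), C7-O4 is 2.13 Å long (0.12).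

Do the bonds of the hydrogen transfer change separately? For the pair that shares H1, along the path O1-H1 and C3-H1 change together. The bond from C7 to the migrating oxygen has its own mark, for C7-O4 is half changed at 40% of the stretch of the path in which the bonds change.

Does the path divide into parts? In its overall form, the blind forecast that the path would run in two stages does not hold: the path runs in one stage.

That leaves the sequence of the two new bonds. C3-H1 is half changed at 63% of the stretch of the path in which the bonds change, and C2-O4 is half changed at 61% of that stretch. As to which of them comes first, the blind forecast that C3-H1 would change before C2-O4 along the path stays open: the calculation does not settle it.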